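`C[C:7]#[N+:6][CH2-:2].CCC[C:3]#[N:9]`

In the reaction as drawn, a methyl group sits on C7, a propyl group sits on C3, and C2 is a methylene end: `C[C:7]#[N+:6][CH2-:2].CCC[C:3]#[N:9]>>CCC[C:3]1=[N:9][CH2:2][N:6]=[C:7]1C`. As drawn, from left to right, this step is a 1,3-dipolar cycloaddition of a nitrile ylide to a cyano group. The left side holds two molecules: the ylide, a chain of C7, N6 and C2 with a formal positive charge on N6 and a formal negative charge on C2, and the nitrile, in which C3 is triply bonded to N9. The right side holds one neutral molecule with a five-membered ring. On the product side no bond is gone altogether: C3-N9 is drawn double there, and the triple bond of the ylide is drawn double too. C7-C3 forms and joins the two molecules at the carbons that bear the methyl and propyl groups. C2-N9 is the second new bond, and it closes the ring. For both reaction energies the reactant side's energy is taken off the product side's: a difference between the separate, relaxed molecules of the two sides; throughout this class two molecules become one; energies, geometries and harmonic frequencies alike come from B3LYP-D3(BJ)/def2-SVP, gas phase; 298.15 K, every species an ideal gas at 1 atm. The correction of this step is +18.6 kcal/mol: its reaction energy is -61.5 kcal/mol in electronic energy and -42.9 kcal/mol in free energy. The entropy term alone comes to +14.9 kcal/mol: the product is one molecule where two moved and turned freely, and that motion is now vibration; the rest of the correction, +3.7 kcal/mol, is zero-point energy and thermal enthalpy. Over 22,021 computed steps of every class in which two molecules become one (up to 28 non-hydrogen atoms), the median correction is +18.1 kcal/mol, four in five from +16.1 kcal/mol to +19.7 kcal/mol; without a class to go by, the estimate is the electronic reaction energy plus 18.1 kcal/mol, give or take 2.0 kcal/mol. The margin is too narrow for some kinds of joining, though, whose correction is only about 15 kcal/mol. Within the class, over 39 counted steps, the correction has its median at +18.8 kcal/mol; +18.3 kcal/mol to +19.8 kcal/mol holds four of five; this step lies inside that range. The reaction energy in free energy of a further step of this class is estimated by its electronic reaction energy plus 18.8 kcal/mol, the margin being 1.0 kcal/mol (how far that range reaches from its median); the margins told here describe the correction's spread, not the reaction energy's accuracy. For this step the coarser estimate is -43.4 kcal/mol, the computed value -42.9 kcal/mol: 0.5 kcal/mol away, inside the coarser rule's margin of 2.0 kcal/mol. By the class's median, -61.5 kcal/mol plus 18.8 kcal/mol, the estimate for this step is -42.7 kcal/mol: a gap of 0.2 kcal/mol to the computed -42.9 kcal/mol, inside the class's margin of 1.0 kcal/mol; on this step the class's rule is the closer of the two.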